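As drawn, the reactant `C=[C:8]([N:3]=[C:4](N)N)[NH:1]O` has at its centre the carbon C8, which carries a terminal methylene group through a double bond and two nitrogen atoms through single bonds. One of these is N1, which bears a hydrogen and a hydroxyl group. The other is N3, which is doubly bonded to C4, and C4 in turn holds two amino groups. In the product `C=[C:8]=[N:3][C:4](N)(N)[NH:1]O` the hydroxylamino nitrogen sits on C4. The bond N1-C4 forms and the bond N1-C8 breaks. The bond C4-N3 drops to a single bond, while C8-N3 rises to a double bond, so that C8 ends with two double bonds and C4 with four single bonds to nitrogen. The four atoms N1, C8, N3 and C4 form the ring of the transition state.

From the structures alone, the forecaster reasoned that a migration through a ring of four atoms should be costly. It reasoned further that the product should lie above the reactant in energy, since a conjugated arrangement would be given up for a cumulated one and a saturated C4. On both counts it expected a high barrier. The forecaster thought that the lone pair on N1 should reach C4 while the old bond to C8 would still be substantially intact, and that the cumulated character at C8 would develop only as that old bond gave way. Because the product was expected to be the species of higher energy, the transition state should resemble it. The forecaster expected no intermediate and no plateau, and the shift should then run in a single continuous stage.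

To follow the path, two conventions are needed. On energies: unless something else is named, an energy here is an electronic energy at B3LYP-D3(BJ)/def2-SVP in the gas phase, and a barrier is counted from the minimum at the reactant end of the path. On bonding: bond orders are Wiberg bond orders in the IAO basis.

The place to look at the outset is the distance between N1 and C4, set against the bond that still ties N1 to C8. The calculation gives a point in the opening part of the stretch: 25% into the stretch of the path in which the bonds change, the electronic energy at B3LYP-D3(BJ)/def2-SVP in the gas phase stands at 45.4 kcal/mol above the minimum at the reactant end of the path; N1-C4 is 1.87 Å long (bond order 0.44), N1-C8 is 1.49 Å long (0.91). The question of where each of the two bonds passes its midpoint is answered separately. For the new bond, N1-C4 is half changed at 28% of the stretch of the path in which the bonds change. For the old bond, N1-C8 is half changed at 76% of that stretch. On the sequence: the blind forecast that N1-C4 would change before N1-C8 along the path holds: along the path N1-C8 lags behind N1-C4.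

What remains is to locate the top of the profile. According to the calculation, the transition state lies at 78% of the stretch of the path in which the bonds change. On its position: the blind forecast that the transition state would be late holds: judged by how far the bond changes have come, the transition state is late. The calculation gives for the climb a barrier of 56.7 kcal/mol in electronic energy above the minimum at the reactant end of the path at B3LYP-D3(BJ)/def2-SVP in the gas phase. On the same geometries, the second level gives a barrier of 54.0 kcal/mol in electronic energy above the minimum at the reactant end of the path at ωB97M-V/def2-TZVP//B3LYP-D3(BJ)/def2-SVP in the gas phase. On the height: the blind forecast of 42.0 kcal/mol for the barrier in electronic energy above the minimum at the reactant end of the path at B3LYP-D3(BJ)/def2-SVP in the gas phase came out 14.7 kcal/mol too low.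

Beyond the saddle point the thing to watch is what is left between N1 and C8 once N1 is seated on C4. Near the product end of the stretch, 99% into the stretch of the path in which the bonds change, the electronic energy at B3LYP-D3(BJ)/def2-SVP in the gas phase stands at 42.7 kcal/mol above the minimum at the reactant end of the path; N1-C4 is 1.51 Å long (bond order 0.92), N1-C8 is 2.25 Å long (0.07). On the shape of the path as a whole: the blind forecast that the path would run in one stage does not hold: the path runs in two stages through a single transition state, with no minimum between them.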